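The bonds at stake, named by the atom labels of `COC(=O)[C:1]1=[CH:5][C@@H:6]2[C@H](C(F)(F)F)C[C@H:9]1[O:2][C:3]2=O>>COC(=O)[C:1]1=[CH:9]C[C@@H](C(F)(F)F)[CH:6]=[CH:5]1.O=[C:3]=[O:2]`, are C6-C3 and C9-O2, and both break. As drawn, from left to right, this step is a retro-Diels-Alder loss of carbon dioxide from the bicyclic adduct of a 2-pyrone and an alkene. The reactant is a bridged bicyclic lactone that also carries a methyl ester group and a trifluoromethyl group. Its carbon skeleton contains a six-membered ring with one carbon-carbon double bond. Three links join the bridgehead atoms C6 and C9: the doubly bonded pair C5 and C1, the lactone unit of C3 and O2, and a saturated pair of carbons. C3 carries the carbonyl oxygen of the lactone and is bonded to C6, while O2 is bonded to C9. C1 bears the methyl ester group, and C5, C6 and C9 each bear one hydrogen. In the saturated pair, the carbon bonded to C6 bears the trifluoromethyl group and one hydrogen, and the carbon bonded to C9 is a methylene. The two products are a methyl cyclohexadiene carboxylate and carbon dioxide. On the product side, no two atoms are bonded that were unbonded in the reactant. C6-C5 rises to a double bond, C1-C9 rises to a double bond, and O2-C3 rises to a double bond. C5-C1 drops to a single bond. The diene unit of the product runs through C9, C1, C5 and C6, with the methyl ester group on the inner carbon C1. The comparison is of electronic energies in the gas phase; by reaction energy is meant the difference between the separate, relaxed molecules of the two sides; the geometries come from B3LYP-D3(BJ)/def2-SVP and stay the same at both levels. This step's reaction energy is -3.2 kcal/mol at B3LYP-D3(BJ)/def2-SVP and -9.8 kcal/mol at B3LYP-D3(BJ)/def2-TZVP; the shift is -6.6 kcal/mol. Among the 384 steps counted for this class, the shift has a median of -6.7 kcal/mol, eight of ten from -7.5 kcal/mol to -6.2 kcal/mol; among those counted, this step lies inside that span. On a further step of the class, take 6.7 kcal/mol off the value at B3LYP-D3(BJ)/def2-SVP, and the result estimates that step's reaction energy at B3LYP-D3(BJ)/def2-TZVP, allowing 0.8 kcal/mol, that span's farthest reach from its median; the margin tells how well the one level can stand in for the other in this class, not how accurate either is. For this step the rule yields -3.2 kcal/mol less 6.7 kcal/mol, that is -9.9 kcal/mol; at B3LYP-D3(BJ)/def2-TZVP the calculation gives -9.8 kcal/mol; the difference, 0.1 kcal/mol, is inside the margin.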